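`O=C(C(F)(F)F)[C:8](COC/[CH:7]=[CH:9]/[CH:3]=[CH2:6])=[CH2:5]`

The alkene carbon C8 carries a trifluoroacetyl group and a methylene group of the tether, and its double bond runs to the terminal methylene carbon C5. Three atoms, carbon, oxygen and carbon, link C8 to C7. C7 opens a diene: the double bonds C9-C7 and C6-C3 are joined by the single bond C3-C9, with the methylene carbon C6 at its end. The reaction as drawn is `O=C(C(F)(F)F)[C:8](COC/[CH:7]=[CH:9]/[CH:3]=[CH2:6])=[CH2:5]>>O=C(C(F)(F)F)[C@@:8]12COC[C@H:7]1[CH:9]=[CH:3][CH2:6][CH2:5]2`. As drawn, from left to right, this step is an intramolecular Diels-Alder reaction. The new bonds C6-C5 and C7-C8 form. In the same step C3-C9 rises to a double bond, while C6-C3, C9-C7 and C5-C8 each drop to a single bond. The product has a six-membered carbocycle fused to a five-membered ring that holds the oxygen.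

From the structures one would expect the trifluoromethyl ketone to pull electron density from C8 and C5 and to bring the barrier below that of an unactivated alkene. The forecaster reasoned that the short tether would hold the reacting ends close. It also expected the small new ring to burden the approach. The forecaster judged that turning the diene into its s-cis form and folding the chain would add a further cost. The forecaster reasoned that turning two pi bonds into two sigma bonds would release energy, and that the new fused skeleton and the quaternary carbon beside the ketone would give part of it back.

The calculated saddle point has a trans ring fusion. What follows is electronic energy at ωB97M-V/def2-TZVP on geometries from B3LYP-D3(BJ)/def2-SVP in the gas phase wherever nothing else is named, with each barrier counted from the reactant at its lowest located minimum. The calculation finds a barrier in electronic energy above the reactant at its lowest located minimum at ωB97M-V/def2-TZVP//B3LYP-D3(BJ)/def2-SVP in the gas phase that comes to 24.1 kcal/mol. The blind forecast of 21.0 kcal/mol for the barrier in electronic energy above the reactant at its lowest located minimum at ωB97M-V/def2-TZVP//B3LYP-D3(BJ)/def2-SVP in the gas phase came out 3.1 kcal/mol too low.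

The other kinds of energy come next. Zero-point energy enters with a barrier in electronic energy with zero-point energy above the reactant at its lowest located minimum at ωB97M-V/def2-TZVP//B3LYP-D3(BJ)/def2-SVP in the gas phase that comes to 25.4 kcal/mol. Next comes a barrier in enthalpy above the reactant at its lowest located minimum at ωB97M-V/def2-TZVP//B3LYP-D3(BJ)/def2-SVP in the gas phase that comes to 23.8 kcal/mol. The harmonic treatment yields a barrier in free energy (harmonic, 1 atm) above the reactant at its lowest located minimum at ωB97M-V/def2-TZVP//B3LYP-D3(BJ)/def2-SVP in the gas phase that comes to 29.9 kcal/mol, and the other standard state yields a barrier in free energy (harmonic, 1 M) above the reactant at its lowest located minimum at ωB97M-V/def2-TZVP//B3LYP-D3(BJ)/def2-SVP in the gas phase that comes to 29.9 kcal/mol. The treatment of low modes after Grimme gives each vibration an entropy between that of a harmonic oscillator and that of a free rotor, closer to the rotor the softer the vibration, while zero-point energy and enthalpy stay harmonic. This treatment yields a barrier in free energy (low modes after Grimme, 1 atm) above the reactant at its lowest located minimum at ωB97M-V/def2-TZVP//B3LYP-D3(BJ)/def2-SVP in the gas phase that comes to 28.1 kcal/mol.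

How much depends on the functional and basis set? The barrier in electronic energy above the reactant at its lowest located minimum in the gas phase, always with the saddle point and the minima on both sides as optimised at B3LYP-D3(BJ)/def2-SVP, comes to 18.3 kcal/mol at B3LYP-D3(BJ)/def2-SVP, 22.3 kcal/mol at M06-2X/6-311+G(d,p), 20.0 kcal/mol at M06-2X/6-31G(d), 16.6 kcal/mol at PBE0-D3(BJ)/def2-SVP and 24.1 kcal/mol at ωB97M-V/def2-TZVP.

Two solvents come last. Going from the gas phase to a conductor-like polarizable continuum model of acetonitrile at B3LYP-D3(BJ)/def2-SVP, in electronic energy, lowers the barrier, counted from the reactant at its lowest located minimum, by 1.8 kcal/mol. Going from the gas phase to a conductor-like polarizable continuum model of toluene at B3LYP-D3(BJ)/def2-SVP, in electronic energy, moves the barrier, counted from the reactant at its lowest located minimum, by 0.9 kcal/mol, which counts as about the same.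

Where does the step lead? The path has a -34.4 kcal/mol reaction energy in electronic energy between the minima at the two ends of the path at ωB97M-V/def2-TZVP//B3LYP-D3(BJ)/def2-SVP in the gas phase. The two sides have a -30.7 kcal/mol reaction energy in electronic energy between the separate, relaxed molecules of the two sides at ωB97M-V/def2-TZVP//B3LYP-D3(BJ)/def2-SVP in the gas phase. The blind forecast of -37.0 kcal/mol for the reaction energy in electronic energy between the separate, relaxed molecules of the two sides at ωB97M-V/def2-TZVP//B3LYP-D3(BJ)/def2-SVP in the gas phase came out 6.3 kcal/mol too low.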